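Here is the step on the board today: `[F:9][C:7][F:2].COc1ccc(C(C)(C)[C:3]#[CH:8])cc1>>COc1ccc(C(C)(C)[C:3]2=[CH:8][C@:7]2([F:9])[F:2])cc1`. The forecaster thought that the empty orbital on C7 would reach for the filled orbital of the triple bond. The step drawn here, read from left to right, is an addition of a singlet carbene to an alkyne (a cyclopropene forms). Partner A is `[F:9][C:7][F:2]`, which bears F2, C7 and F9, and partner B is `[CH:8]#[C:3]C(C)(C)c1ccc(OC)cc1`, which bears C3 and C8. Read the drawing with me. C7 carries two fluorine atoms. C8 is the terminal carbon of the triple bond, and C3 is joined to a quaternary carbon that bears two methyl groups and the methoxyphenyl ring. Two bonds form, C7-C8 and C7-C3.

How hard should this addition be? The forecaster reasoned that the two fluorine atoms would make the carbene sluggish. It expected a real barrier in place of a barrierless collapse. It also thought that alkynes would be poorer partners than alkenes for such a carbene.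

Where should the carbene land? The forecaster reasoned that an electrophile would go for the open terminal carbon C8. The developing positive charge should then sit on C3, with support from the quaternary carbon and the methoxyphenyl group. It expected the two methyl groups and the aryl ring to shield C3. The forecaster concluded that C7-C8 should be the shorter forming bond and that C7-C3 should trail it.

And what should the saddle point look like? The forecaster argued that a strongly exothermic addition with a sluggish carbene should pass an early transition state.

Now you open the calculation. How does the path run? The path runs in one stage, and the saddle point carries a single imaginary frequency of 373i cm-1.

How high is the climb? Unless something else is named, an energy here is a free energy (low modes after Grimme, 1 atm) at B3LYP-D3(BJ)/def2-SVP in the gas phase, and a barrier is counted from the complex of the two partners. For this step the calculation gives an 11.5 kcal/mol barrier in free energy (low modes after Grimme, 1 atm) above the complex of the two partners at B3LYP-D3(BJ)/def2-SVP in the gas phase. The blind forecast of 17.0 kcal/mol for the barrier in free energy (low modes after Grimme, 1 atm) above the complex of the two partners at B3LYP-D3(BJ)/def2-SVP in the gas phase came out 5.5 kcal/mol too high. The whole step comes with a -48.4 kcal/mol reaction energy in free energy (low modes after Grimme, 1 atm) between the minima at the two ends of the path at B3LYP-D3(BJ)/def2-SVP in the gas phase.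

Which way does charge move? One word of convention: the charges are IAO charges and the bond orders are of Wiberg's kind, in the IAO basis. Look at the frontier orbitals of the two partners. The gap from the HOMO of partner B to the LUMO of partner A, 3.6 eV, is smaller than the gap from the HOMO of partner A to the LUMO of partner B, 8.0 eV. Partner A has taken up 0.12 e of charge at the transition state, and partner B has given up 0.12 e of charge at the transition state.

Turn now to the two forming bonds, and take them one at a time. The optimised structure has C7-C8 measuring 2.48 Å at the transition state. The forecast of 2.15 Å for C7-C8 came out 0.33 Å too short. Now the other bond: the same structure has C7-C3 measuring 1.96 Å. The forecast of 2.55 Å for C7-C3 came out 0.59 Å too long. For scale, compare C7-C8 measuring 1.45 Å at the product end of the path and C7-C3 measuring 1.45 Å. What does the motion over the saddle point look like? C7-C8 makes up 23% of the stretching of the two forming bonds in the imaginary mode, and C7-C3 makes up 77% of the stretching of the two forming bonds in the imaginary mode.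

How far have the bonds come? You read a C7-C8 bond order of 0.35 at the transition state beside a C7-C3 bond order of 0.40. C7-C8 has covered 33% of the way to its product bond order, and C7-C3 has covered 39% of the way to its product bond order. On average the two forming bonds stand at 36% of their change in bond order. The blind forecast that the transition state would be early holds: the saddle point is early.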